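What can be read off the drawing before any number is asked for? The reactant `C/[N:1]=[C:7](/C)[N:5](O)[CH:6]=O` has a central carbon C7 that carries a methyl group and two nitrogens. N1 is doubly bonded to C7 and bears a methyl group. N5 is singly bonded to C7 and bears a hydroxyl group and the formyl carbon C6. In the product `C[N:1]([CH:6]=O)/[C:7](C)=[N:5]\O` the formyl group stands on N1. So N1-C6 forms and C6-N5 breaks. N1-C7 drops to a single bond, and C7-N5 rises to a double bond. The reacting atoms N1, C7, N5 and C6 make up a ring of four atoms at the transition state.

What would one expect from this alone? The forecaster reasoned that the lone pair of N1 would add to the formyl carbonyl while the link of C6 to N5 would loosen. It thought that adding to a carbonyl should be easier than breaking an amide-type bond, so the new bond was expected to be largely made while the old one would still stand. The forecaster pictured a passing tetrahedral region at C6, so the path should show addition and then expulsion across a single saddle point. The saddle point was expected near the middle of the path. The forecaster thought that the hydroxyl group should make N5 a good leaving group, and that the four-membered arrangement should nevertheless cost energy, and from these it guessed its barrier.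

Each of these claims needs a number. Two conventions have to be fixed beforehand: unless something else is named, an energy here is an electronic energy at B3LYP-D3(BJ)/def2-SVP in the gas phase, and a barrier is counted from the minimum at the reactant end of the path. Likewise, bond orders are Wiberg bond orders in the IAO basis.

Where do C6 and its two nitrogens stand at the reactant end of the stretch? There, 2% into the stretch of the path in which the bonds change, the electronic energy at B3LYP-D3(BJ)/def2-SVP in the gas phase stands at 19.7 kcal/mol above the minimum at the reactant end of the path; N1-C6 is 2.82 Å long (bond order 0.02), C6-N5 is 1.44 Å long (1.03).

The next thing to know is where the top of the path lies. In the calculation, the transition state comes at 48% of the stretch of the path in which the bonds change. On the location of the saddle point: the blind forecast that the transition state would be central holds: judged by how far the bond changes have come, the transition state is central.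

How high is that top? The computed path has a 63.2 kcal/mol barrier in electronic energy above the minimum at the reactant end of the path at B3LYP-D3(BJ)/def2-SVP in the gas phase. A single-point energy on the same geometries yields a 62.9 kcal/mol barrier in electronic energy above the minimum at the reactant end of the path at ωB97M-V/def2-TZVP//B3LYP-D3(BJ)/def2-SVP in the gas phase. Set against these heights, the blind forecast of 30.0 kcal/mol for the barrier in electronic energy above the minimum at the reactant end of the path at B3LYP-D3(BJ)/def2-SVP in the gas phase came out 33.2 kcal/mol too low.

Beyond the saddle point the thing to look at is again C6 between N1 and N5. Toward the product end, 75% into the stretch of the path in which the bonds change, the electronic energy at B3LYP-D3(BJ)/def2-SVP in the gas phase stands at 39.9 kcal/mol above the minimum at the reactant end of the path; N1-C6 is 1.70 Å long (bond order 0.75), C6-N5 is 2.49 Å long (0.06).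

Which of the two bonds moves when? For the bond that is made, N1-C6 reaches half of its change at 67% of the stretch of the path in which the bonds change. For the bond that is given up, C6-N5 reaches half of its change at 30% of that stretch. As for the sequence, the blind forecast that N1-C6 would change before C6-N5 along the path does not hold: along the path N1-C6 lags behind C6-N5.

One question is left: does the path divide into separate parts? The forecast that the path would run in two stages does not hold: along the path the bonds change in one stage.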